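`N(C(=O)c1ccc(cc1)Cl)C(N(c1[c:9]c(C)c(O)cc1C(C)C)C[CH:6]=[CH2:1])=O`

How far apart do C6 and C9 stand at the transition state of this step, and at what energy? The step, as drawn, is `N(C(=O)c1ccc(cc1)Cl)C(N(c1[c:9]c(C)c(O)cc1C(C)C)C[CH:6]=[CH2:1])=O>>c12c(cc(O)c(C)[c:9]2[C@H:6]([CH2:1])CN1C(NC(c1ccc(Cl)cc1)=O)=O)C(C)C`. What happens here is an attack of an aryl radical on an allyl group that makes a five-membered ring.

Reading the labels, one new bond forms, C6-C9, and no bond is drawn as breaking. C1-C6 becomes single. In the reactant, C9 is a ring carbon that carries the radical site and no hydrogen. One of its ring neighbours bears a methyl group; the other bears the nitrogen. That nitrogen holds the allyl group through a methylene carbon joined to C6, and C1 is the terminal carbon of the double bond. The same nitrogen also carries a urea carbonyl, with a chlorobenzoyl group on the second urea nitrogen. An isopropyl group sits on the next ring carbon along. In the product, C1 is an exocyclic radical carbon on C6.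

What length does the forming bond have at the saddle point, and what of the double bond next to it? The calculation yields a C6-C9 separation of 2.27 Å at the saddle, alongside C1-C6 measuring 1.35 Å at the saddle. Set beside these are C1-C6 measuring 1.32 Å at the path's start and C1-C6 measuring 1.48 Å at the end of the path. For the bond that closes the ring, the figure is C6-C9 measuring 1.53 Å at the product end of the path.

What remains is the energy. For the numbers that now come, gas-phase electronic energy is meant, measured from the reactant-side minimum. Structures and energies are those of OrbMol v2, a neural network potential. How high is the saddle point? The computation gives a barrier of 4.0 kcal/mol. And the balance of the whole step? It comes out as a -30.6 kcal/mol reaction energy, from the first minimum to the last. The barrier rests on one initial conformer. The potential was built to copy ωB97M-V with def2-TZVPD.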